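`[CH:3]#[CH:4].Fc1c(F)c(F)c([S:6][OH:9])c(F)c1F>>Fc1c(F)c(F)c([S@@:6]([CH:4]=[CH2:3])=[O:9])c(F)c1F`

`[CH:3]#[CH:4].c1cncc([S:6][OH:9])c1>>c1cncc([S@:6]([CH:4]=[CH2:3])=[O:9])c1`

The two reactions drawn here belong to one class: read from left to right, each is a syn addition of a sulfenic acid to an alkyne over five centres, giving the vinyl sulfoxide.

Both reactions start from the same alkyne, whose carbons C3 and C4 are joined by a triple bond and carry one hydrogen each. Its partner in each case is a sulfenic acid, in which S6 is singly bonded to O9 and O9 carries H9. The same bonds change in the pentafluorophenyl member and the 3-pyridyl member: C3-H9 forms, C4-S6 forms and O9-H9 breaks. C3-C4 is drawn as a triple bond on the left and a double bond on the right, while the bond between sulfur and oxygen is drawn single on the left and double on the right.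

The one group that is changed is the ring on S6, an atom that gains a bond. No bond of either ring forms or breaks. In the pentafluorophenyl member this group is a carbon ring with a fluorine on each of the five carbons that are free of sulfur. In the 3-pyridyl member it is a ring of five carbons and one nitrogen, with one ring carbon between the nitrogen and the carbon that bears sulfur. Each product is a vinyl sulfoxide: S6 carries its ring, the doubly bonded O9 and C4, and C3 at the end of the vinyl group now bears H9.

The geometries come from the gas phase for both media; electronic energy and the level B3LYP-D3(BJ)/def2-SVP apply to every barrier here; a barrier means, for both members, the height above the separated molecules; a gap is called only where it is larger than 1.0 kcal/mol.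

The pentafluorophenyl member's barrier stands at 11.4 kcal/mol and the 3-pyridyl member's at 8.1 kcal/mol in the gas phase: the 3-pyridyl member has the lower barrier, by 3.3 kcal/mol.

The pentafluorophenyl member comes to a barrier of 14.0 kcal/mol in a conductor-like polarizable continuum model of acetonitrile, the 3-pyridyl member to one of 11.7 kcal/mol, a gap of 2.3 kcal/mol with the 3-pyridyl member as the lower.

Between the gas phase and the conductor-like model of acetonitrile the two barriers move by +2.6 kcal/mol (the pentafluorophenyl member) and +3.6 kcal/mol (the 3-pyridyl member); the 3-pyridyl member's barrier less the pentafluorophenyl member's makes a gap of -3.3 kcal/mol before the change and of -2.3 kcal/mol after, a move of 1.0 kcal/mol.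

With 274 pairs of 197 reactions of this class counted, a barrier's move has a median size of 3.0 kcal/mol, a gap's move one of 0.3 kcal/mol, and eight of ten gaps move by no more than 0.8 kcal/mol; the order that is called in the gas phase, in 119 pairs, stands in the conductor-like model of acetonitrile in 99, is turned round in none and is too close to call in 20; this pair is among those counted.

With a further pair of the class in view, the gap in the gas phase stands for the gap in the conductor-like model of acetonitrile, give or take 0.8 kcal/mol in eight cases of ten; the barriers themselves move at least twice as far: 3.0 kcal/mol in the median against 0.3 kcal/mol; these numbers leave aside how near the continuum model comes to the truth.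

Here the gap moves by 1.0 kcal/mol, which is beyond the allowance of 0.8 kcal/mol; the 3-pyridyl member has the lower barrier in the gas phase and in the conductor-like model of acetonitrile alike: the order holds.

How often such an estimate holds was counted on some computed cases of the class; for further cases it may hold less often.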